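`N1[C@@H]2[C@H]1[C@@H:13]1[O:8][C@H:1]21` is the start of the first reaction, and `C/[C:4]([C:5](=[O:12])[NH2:2])=[CH:11]/O` is the start of the second reaction. Notes to self on what each one is, read straight off the drawings.

The first starting molecule is a tricycle built from four carbons, one nitrogen and one oxygen. The four carbons make a four-membered ring. One edge of that ring is bridged by the nitrogen, which gives an aziridine. The opposite edge is bridged by the oxygen, which gives an epoxide. So two three-membered rings are fused to a cyclobutane, one on either side. The labels all sit on the epoxide side: O8 is the epoxide oxygen, and C13 and C1 are the two epoxide carbons. The hydrogen on C13 is called H13 here. The aziridine nitrogen and its two carbons carry no labels, and nothing is drawn to happen to them. Each of the four carbons bears one hydrogen and the nitrogen bears one, which makes five bonds to hydrogen.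

The whole change is `N1[C@@H]2[C@H]1[C@@H:13]1[O:8][C@H:1]21>>N1[C@@H]2[C@H]1[C-:13]=[O+:8][CH2:1]2`. C1-C13 breaks; it is the edge that the epoxide and the cyclobutane share. C13-H13 breaks and C1-H13 forms, which moves H13 from one epoxide carbon to its neighbour. O8-C13 rises to a double bond in the drawing. One bond forms and two break. O8 keeps its links to both C13 and C1. With the shared edge gone, the two small rings on that side merge into one five-membered ring that holds the oxygen, and the aziridine is still fused to it. C1 ends as a methylene carbon, with the former H13 as its new hydrogen. C13 ends with no hydrogen at all, joined to an aziridine carbon and to O8, and it is drawn with a negative formal charge, while O8 is drawn with the positive one. At the transition state three of the four named atoms form a ring, namely H13, C13 and C1, and a bond that changes lies outside it.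

The second starting molecule is an open chain with no ring anywhere. C4 is the hub: it bears a methyl group, the amide carbon C5, and a double bond to C11. C5 carries the carbonyl oxygen O12 and the nitrogen N2 with its two hydrogens, which is a primary amide. C11 carries one hydrogen and a hydroxyl group, which is an enol end. Bonds to hydrogen: three in the methyl group, two on N2, one on C11, one in the hydroxyl group, seven by count.

The whole change is `C/[C:4]([C:5](=[O:12])[NH2:2])=[CH:11]/O>>C[C:4](=[C:5]=[O:12])[C@H:11](O)[NH2:2]`. C5-N2 breaks and N2-C11 forms: the amino group leaves the carbonyl carbon and lands on the enol carbon. C4-C11 drops to a single bond and C5-C4 rises to a double bond. One bond forms and one breaks. C5 is then drawn with two double bonds, one to C4 and one to O12, which is a ketene. C11 ends as a saturated carbon bearing its hydrogen, the hydroxyl group, the amino group and C4, and it is drawn as a stereocentre. Every hydrogen keeps the partner it started with. At the transition state four of the five named atoms form a ring, namely N2, C5, C4 and C11, with O12 outside, and a bond that changes only in its computed order, C5-O12, lies outside the ring.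

Alike: in both, something migrates within a single molecule and no atom leaves. Both products hold a carbon that has given up a substituent and taken on a new double bond in the drawing. Not alike: one start is a fused tricycle, the other a chain. In the first reaction the migrating atom is a hydrogen and it goes to the adjacent carbon; in the second reaction the migrating group is an amino group and it skips over the carbon in between. A carbon-carbon bond breaks in the tricycle, while the chain keeps its carbon skeleton. Formal charges appear in the drawing of the first product and in neither drawing of the second reaction.

Reading the lists of changing bonds for both, one or more of the bonds that form or break in the first reaction end at a hydrogen atom, in the second reaction none does; both start from one molecule and end as one.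

The level is ωB97M-V/def2-TZVP on geometries from B3LYP-D3(BJ)/def2-SVP in the gas phase throughout; each barrier is counted from the minimum at the reactant end of the path. Zero-point and thermal terms come from a frequency calculation at B3LYP-D3(BJ)/def2-SVP, at 298.15 K. The first reaction's barrier in kcal/mol: electronic energy 56.7; with zero-point energy 53.8; enthalpy 53.8; free energy (harmonic, 1 atm) 53.8; free energy (low modes after Grimme, 1 M) 53.8. For the second reaction, in kcal/mol: 60.0 in electronic energy, 58.6 with zero-point energy, 58.1 as an enthalpy, 59.1 as a free energy (harmonic, 1 atm), 58.9 as a free energy (low modes after Grimme, 1 M). A move of the standard state from 1 atm to 1 M changes neither free-energy barrier: one species goes in and one saddle point comes out in each reaction. Apart from the standard state, the last step moves the first reaction's barrier by 0.0 and the second's by -0.2 kcal/mol: the low modes' treatment after Grimme.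

Take the hop of H13 from C13 to C1: among the 830 reactions from one molecule, where a hydrogen goes from carbon to carbon, the zero-point step has a median of -3.7 and its first and last tenth at -5.2 and -2.7 kcal/mol: the first reaction's, -2.9 kcal/mol, lies between these two tenths. For the amino shift from C5 to C11, -1.4 kcal/mol is the second reaction's zero-point step; the 2,894 reactions from one molecule with no hydrogen among the atoms whose bonds form or break, whose changing bonds close a ring of four, have a median of -1.9, with the first tenth at -3.3 and the last at -0.8 kcal/mol: it lies between the two tenths. Hydrogen shift next to amino shift: adding zero-point energy moves the first reaction's barrier by -2.9 and the second reaction's by -1.4 kcal/mol: the first reaction's step is the lower by 1.5 kcal/mol. Back to the bonds to hydrogen counted off the drawings: above 2,500 cm-1 the first reaction has five modes in the reactant and four at the saddle point, the second seven and seven; in both the first count equals the number of bonds to hydrogen atoms; C13-H13, the one bond to hydrogen that breaks in the first reaction, stands beside one such mode that is missing at its saddle point; the second reaction has no bond to hydrogen that breaks and keeps every such mode. Still on C13-H13, the bond that breaks: the modes above 2,500 cm-1 move the first reaction's barrier by -4.6 and the second's by -1.2 kcal/mol: the first reaction's part is the lower by 3.4 kcal/mol; all other modes together move the first's by +1.7 and the second's by -0.2 kcal/mol. In my pair of a hydrogen shift and an amino shift, as in 79 of 100 pairs of this kind, the reaction with a hydrogen among the atoms whose bonds form or break has the lower zero-point step. The modes above 2,500 cm-1 are the stretches of the bonds to hydrogen; in the first reaction the one such bond that breaks has no stretch of that kind at the saddle point: it has become the motion over the barrier, which carries no zero-point energy: so the first reaction's barrier with zero-point energy falls. Finally, for the tricycle and the enol amide, in electronic energy the second reaction's barrier is the higher by 3.3 kcal/mol, in free energy (low modes after Grimme, 1 M) by 5.1 kcal/mol: the gap has grown by 1.8 kcal/mol.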